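`Br/[CH:1]=[CH:4]/[CH:2]=[CH2:3].CO/[CH:9]=[CH:8]/C=O`

Notes to self, one group swapped. Both members start from the same diene, `[CH2:3]=[CH:2]/[CH:4]=[CH:1]/Br`, with bromine on C1 and a plain methylene end at C3. The partner carries a formyl group on C8 in both. The other alkene carbon of the partner, C9, holds the group that varies: methoxy in `CO/C=C/C=O`, trifluoromethyl in `O=C/C=C/C(F)(F)F`. With labels on the reacting atoms, the methoxy case runs `Br/[CH:1]=[CH:4]/[CH:2]=[CH2:3].CO/[CH:9]=[CH:8]/C=O>>CO[C@@H:9]1[CH2:3][CH:2]=[CH:4][C@@H:1](Br)[C@H:8]1C=O`. That puts the change directly on an atom that gains a bond. C3-C9 forms and C1-C8 forms, C2-C4 rises to a double bond, and C3-C2, C4-C1 and C9-C8 each drop to a single bond. The product ring has six atoms. The transition state of each member is endo, with the formyl group s-cis to the double bond between C8 and C9.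

The forecaster reasoned that the formyl group would pull density out of the double bond between C8 and C9. It thought a methoxy group on C9 would push that density back in. That push should raise the accepting orbital of the partner and weaken charge transfer from the diene. A trifluoromethyl group on C9 should do the opposite. The forecaster expected it to withdraw density, to reinforce the formyl group and to lower the accepting orbital. It reasoned that C9 would become a stronger electrophile toward C3. The forecaster concluded that the trifluoromethyl member would have the lower barrier, and it guessed a size for the gap.

Unless something else is named, an energy here is an electronic energy at ωB97M-V/def2-TZVP on geometries from B3LYP-D3(BJ)/def2-SVP in the gas phase, and a barrier is counted from the separated molecules. The blind forecast that the trifluoromethyl member would have the lower barrier holds: the barrier in electronic energy above the separated molecules at ωB97M-V/def2-TZVP//B3LYP-D3(BJ)/def2-SVP in the gas phase for the trifluoromethyl member, 13.2 kcal/mol, is lower than that for the methoxy member, 22.4 kcal/mol. On the size of the gap, the blind forecast of 5.0 kcal/mol for the gap by which the trifluoromethyl member would lie below the other, both barriers taken in electronic energy above the separated molecules at ωB97M-V/def2-TZVP//B3LYP-D3(BJ)/def2-SVP in the gas phase, came out 4.2 kcal/mol too small. In the calculation, the barrier in electronic energy above the separated molecules at ωB97M-V/def2-TZVP//B3LYP-D3(BJ)/def2-SVP in the gas phase of the methoxy member lies 9.2 kcal/mol above that of the trifluoromethyl member.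

Now the transition states, bond by bond. Bond orders are Wiberg bond orders in the IAO basis, at B3LYP-D3(BJ)/def2-SVP. The varied group stands on C9. The bond to look at next is C3-C9. The share of its change in bond order that C3-C9 has made at the transition state of the trifluoromethyl member, 44%, and that at the transition state of the methoxy member, 48%, are about the same. The other forming bond is C1-C8. The share of its change in bond order that C1-C8 has made at the transition state of the methoxy member, 28%, is larger than that at the transition state of the trifluoromethyl member, 21%. At the transition state of the methoxy member, C3-C9 is further along than C1-C8, and C3-C9 is further along than C1-C8 at the transition state of the trifluoromethyl member. For the pair of forming bonds, the mean share of their change in bond order that the two forming bonds have made at the transition state of the methoxy member, 38%, is larger than that at the transition state of the trifluoromethyl member, 32%. The transition state is early in both members.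

How evenly do the bonds change? The synchronicity at the transition state of the trifluoromethyl member, 0.64, is smaller than that at the transition state of the methoxy member, 0.74.

Where does each member end up? The reaction energy in electronic energy between the separate, relaxed molecules of the two sides at ωB97M-V/def2-TZVP//B3LYP-D3(BJ)/def2-SVP in the gas phase for the methoxy member, -38.9 kcal/mol, is higher than that for the trifluoromethyl member, -49.0 kcal/mol.

Last, a second look at the two barriers: the barrier in electronic energy above the separated molecules at B3LYP-D3(BJ)/def2-SVP in the gas phase for the methoxy member, 15.9 kcal/mol, is higher than that for the trifluoromethyl member, 5.4 kcal/mol.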